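Which groups sit on or next to the reacting atoms of `CC[CH:7]=[C:5]=O.CCO[CH:4]=[CH2:9]>>CCO[C@H:4]1[C:5](=O)[C@H:7](CC)[CH2:9]1`?

As drawn, from left to right, this step is a [2+2] cycloaddition of a ketene with an alkene to a cyclobutanone.

On the ketene, C7 carries an ethyl group and one hydrogen, and it is double-bonded to C5, which has no hydrogen and carries the ketene oxygen by a second double bond. On the alkene, C4 carries an ethoxy group, attached through its oxygen, and one hydrogen, while C9 is a methylene end with two hydrogens.

Which bonds change? C7-C9 forms, joining the ethyl-bearing carbon of the ketene to the methylene end of the alkene. C5-C4 forms, joining the oxygen-bearing carbon of the ketene to the ethoxy-bearing carbon of the alkene. C7-C5 drops to a single bond, and C4-C9 drops to a single bond.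

Where do the groups stand in the product? The carbonyl carbon C5 has C4 and C7 as its ring neighbours, and the ethoxy and ethyl groups stand on those two carbons. Both C4 and C7 are drawn as stereocentres.

Every barrier here is an electronic energy at B3LYP-D3(BJ)/def2-SVP; a solvent model enters by single points alone, on the geometries optimised in the gas phase; barriers are heights above the separated molecules.

In the gas phase this step's barrier is 24.0 kcal/mol; in a conductor-like polarizable continuum model of acetonitrile it is 21.3 kcal/mol, and the shift is -2.7 kcal/mol.

Taking the 72 counted steps of the class together, the median shift of the barrier is -3.5 kcal/mol; eight of ten lie between -5.8 kcal/mol and -1.8 kcal/mol; this step is one of the counted; it lies within that span.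

Should a further step of the class come up, the barrier in the conductor-like model of acetonitrile is estimated as the one in the gas phase less 3.5 kcal/mol; the margin on that is 2.3 kcal/mol, the span's greatest distance from the median; the margin speaks of the shift alone and leaves open whether the continuum model is right; with 2.3 kcal/mol of margin on 3.5 kcal/mol, eight cases of ten share the sign of the shift, while its size runs from -5.8 kcal/mol to -1.8 kcal/mol.

This step's barrier by the rule is 24.0 kcal/mol less 3.5 kcal/mol, which is 20.5 kcal/mol, and the calculation in the conductor-like model of acetonitrile has 21.3 kcal/mol, and that leaves 0.8 kcal/mol, inside the margin; the barrier in the gas phase, left as it is, lies 2.7 kcal/mol from the value computed in the conductor-like model of acetonitrile.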